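The bonds to be made and broken stand in the drawn step `[BH3-:3][NH3+:4].C1C[C:8](=[O:1])CCO1>>[BH2:3][NH2:4].C1C[CH:8]([OH:1])CCO1`. The step drawn here, read from left to right, is a transfer of two hydrogens from an amine borane to a carbonyl group. New on the product side are H3-C8 and H4-O1; gone are B3-H3 and H4-N4. C8-O1, a double bond on the left, drops to a single bond on the right. The left side holds the amine borane `[BH3-:3][NH3+:4]`, drawn with a formal negative charge on B3 and a formal positive charge on N4, and the ketone `[O:1]=[C:8]1CCOCC1`. The ring of that ketone has six members, one of them an oxygen atom. B3 and N4 each carry three hydrogens on the left, H3 among those on B3 and H4 among those on N4. The right side holds `[BH2:3][NH2:4]`, where B3 and N4 each carry two hydrogens and no formal charge, and the alcohol `[OH:1][CH:8]1CCOCC1`, where O1 is the hydroxyl oxygen. H3 and H4 sit on neighbouring atoms on both sides: B3 and N4 on the left, C8 and O1 on the right. A reaction energy here is the product side's energy less the reactant side's, taken between the separate, relaxed molecules of the two sides; energies, geometries and harmonic frequencies alike come from B3LYP-D3(BJ)/def2-SVP, gas phase; in this class two molecules become two others; free energies are for ideal gases at 298.15 K, each species at 1 atm. The correction of this step is +1.7 kcal/mol: its reaction energy is -19.4 kcal/mol in electronic energy and -17.7 kcal/mol in free energy. By itself the entropy term is +0.5 kcal/mol: no molecule is gained or lost, so little free motion is traded for vibration or back; beside the entropy term stands +1.2 kcal/mol of zero-point energy and thermal enthalpy. Across all classes, over 2,071 computed steps in which two molecules become two others (none larger than 23 non-hydrogen atoms), the median of the corrections is +1.9 kcal/mol and four in five fall between +0.1 kcal/mol and +3.7 kcal/mol; without a class to go by, the estimate is the electronic reaction energy plus 1.9 kcal/mol, give or take 1.8 kcal/mol. A step run backwards has the opposite correction, though, so that estimate holds only for steps like those counted. Among 296 counted steps of this class the median correction is +2.2 kcal/mol; +1.1 kcal/mol to +2.9 kcal/mol holds four in five; this step's own correction lies inside that range. The finer rule puts the reaction energy in free energy of a further step of the class at its electronic reaction energy plus 2.2 kcal/mol, margin 1.1 kcal/mol (how far that range reaches from its median); neither margin says how accurate a reaction energy is at this level: each measures the spread of the correction. For this step the count of molecules alone leads to -17.5 kcal/mol, the calculation to -17.7 kcal/mol: a gap of 0.2 kcal/mol, inside the count's margin of 1.8 kcal/mol. Worked with the class's median, -19.4 kcal/mol plus 2.2 kcal/mol comes to -17.2 kcal/mol, 0.5 kcal/mol from the computed -17.7 kcal/mol, inside the class's margin of 1.1 kcal/mol; here the coarser rule comes nearer.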